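The forecaster pictured a new ring closing on seeing `C1C[C:2]([CH:3]=[CH2:5])=[CH:9]C1.NC(=O)[CH:1]=[CH2:4]>>NC(=O)[C@H:1]1[C@@H:9]2CCC[C:2]2=[CH:3][CH2:5][CH2:4]1`. The step drawn here, read from left to right, is a Diels-Alder reaction. Partner A is `[CH2:5]=[CH:3][C:2]1=[CH:9]CCC1`, which bears C2, C3, C5 and C9, and partner B is `[CH2:4]=[CH:1]C(N)=O`, which bears C1 and C4. In partner A the five-membered ring holds C2 and C9, and a side chain of C3 and C5 hangs from C2. In partner B the amide group sits on C1. The drawing demands two new bonds: C5-C4 forms and C9-C1 forms, and together they close a six-membered ring. C3-C2 rises to a double bond. C5-C3 drops to a single bond, C2-C9 drops to a single bond, and C4-C1 drops to a single bond.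

What can be argued from the structures alone? The forecaster reasoned that the alkyl ring at C2 and C9 would enrich the diene and donate most at C5. It reasoned that the amide group on C1 would make C4 the more electrophilic end. The forecaster concluded that C5 and C4 should attract each other strongly, and that this unsubstituted pair should meet the least resistance. A tight C5-C4 contact was therefore expected at the transition state. The C9-C1 contact should stay long, since it would join a ring carbon to the carbon carrying the amide group. For the barrier, the forecaster judged the dienophile to be activated and the diene to be electron-rich yet partly shielded, and it inferred its estimate from that pairing. The forecaster concluded that the transition state should be early, with long forming bonds and mildly distorted partners. It reasoned that the energy released in forming the bonds would keep the geometry close to the separated molecules.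

What, then, are the two distances at the saddle point? The optimised structure has C5-C4 measuring 2.10 Å at the transition state. The forecast of 2.12 Å for C5-C4 is 0.02 Å longer than the calculated value and counts as a hit. The other new bond needs the same check, and here the calculation places C9-C1 measuring 2.45 Å. The forecast of 2.48 Å for C9-C1 is 0.03 Å longer than the calculated value and counts as a hit. A distance needs a yardstick, and the finished ring supplies it, with C5-C4 measuring 1.53 Å at the product end of the path and C9-C1 measuring 1.53 Å.

Distances are one measure, and a sceptic wants a second. Bond orders are Wiberg bond orders in the IAO basis and charges are IAO charges, at B3LYP-D3(BJ)/def2-SVP. What do the new bonds look like by that measure? The saddle point carries a C5-C4 bond order of 0.43 at the transition state and a C9-C1 bond order of 0.26. In the old framework the calculation has a C3-C2 bond order of 1.35, a C5-C3 bond order of 1.47 and a C2-C9 bond order of 1.49. At this point the two forming bonds have made 34% of their change in bond order on average, with a synchronicity of 0.77 at the transition state. The blind forecast that the transition state would be early holds: the transition state is early.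

Energies come next, and they need a stated footing. The level is B3LYP-D3(BJ)/def2-TZVP//B3LYP-D3(BJ)/def2-SVP in the gas phase, the energies are given in electronic energy and a barrier is counted from the separated molecules, unless something else is named. Which orbital pair stands closest? The calculation places the HOMO of partner A at -6.0 eV at B3LYP-D3(BJ)/def2-SVP and the LUMO of partner B at -1.0 eV at B3LYP-D3(BJ)/def2-SVP. The gap from the HOMO of partner B to the LUMO of partner A at B3LYP-D3(BJ)/def2-SVP, 6.2 eV, is larger than the gap from the HOMO of partner A to the LUMO of partner B at B3LYP-D3(BJ)/def2-SVP, 5.0 eV. Which way has charge travelled by the saddle point? Partner A has given up 0.10 e of charge at the transition state, and partner B has taken up 0.10 e of charge at the transition state.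

What does the whole step deliver? The two sides stand apart by a -37.0 kcal/mol reaction energy in electronic energy between the separate, relaxed molecules of the two sides at B3LYP-D3(BJ)/def2-TZVP//B3LYP-D3(BJ)/def2-SVP in the gas phase. What does reaching the saddle point cost each partner? The electronic distortion energy of partner B at B3LYP-D3(BJ)/def2-SVP in the gas phase, 9.4 kcal/mol, is smaller than that of partner A, 17.8 kcal/mol. Against that cost stands an electronic interaction energy of -18.3 kcal/mol between the two distorted partners at the transition state at B3LYP-D3(BJ)/def2-SVP in the gas phase. The 17.8 kcal/mol of electronic energy to distort partner A, the 9.4 kcal/mol of electronic energy to distort partner B and the electronic interaction energy of -18.3 kcal/mol between them add up to the barrier of 8.9 kcal/mol in electronic energy above the separated molecules at B3LYP-D3(BJ)/def2-SVP in the gas phase.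

One question remains: how high is the climb on the footing stated above? The calculation arrives at a barrier that comes to 13.1 kcal/mol in electronic energy above the separated molecules at B3LYP-D3(BJ)/def2-TZVP//B3LYP-D3(BJ)/def2-SVP in the gas phase. The blind forecast of 19.5 kcal/mol for the barrier in electronic energy above the separated molecules at B3LYP-D3(BJ)/def2-TZVP//B3LYP-D3(BJ)/def2-SVP in the gas phase lies 6.4 kcal/mol over the calculated value. With the geometries unchanged, a better level, ωB97M-V/def2-TZVP, gives this step a barrier of 16.2 kcal/mol and a reaction energy of -45.6 kcal/mol.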